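Start with the ring of atoms in which the bonds change, and read it off the reaction as drawn: `Clc1cccc(/[CH:2]=[CH:1]/[O:7][CH2:3][CH:9]=[CH2:5])c1>>Clc1cccc([C@H:2]([CH2:5][CH:9]=[CH2:3])[CH:1]=[O:7])c1`. Which atoms are they? Walk along the chain of the reactant from the chlorophenyl group, whose chlorine stands meta to the side chain. That group is bonded to C2. C2 is double-bonded to C1, C1 carries O7, O7 is joined to the methylene carbon C3, C3 is joined to C9, and C9 is double-bonded to the terminal methylene carbon C5. You are looking at an allyl vinyl ether with an aryl group on the vinyl end, and this is a Claisen rearrangement. In the reactant the chain is open: its two ends, C2 and C5, share no bond.

What has to happen to reach the product? Look at the right-hand side and you see that C2-C5 forms and O7-C3 breaks. That makes one new carbon-carbon bond and one broken carbon-oxygen bond. And the double bonds? C2-C1 drops to a single bond, and C1-O7 rises to a double bond. C1 is now an aldehyde carbon, with O7 as its carbonyl oxygen. At the other end of the chain, C9-C5 drops to a single bond, and C3-C9 rises to a double bond. The allyl group survives, turned end for end: it hangs on C2 through C5, and C3 is now its terminal methylene carbon.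

What becomes of C2? It bears a hydrogen, the chlorophenyl group, C1 and C5, four different groups, and the product is drawn with one configuration at that centre. The chlorophenyl group carries no changing bond. At the transition state the reacting atoms form a ring of six atoms, in a chair.

Each number in a solvent rests on single points at the gas-phase geometries, in electronic energy at B3LYP-D3(BJ)/def2-SVP, and is set against the gas phase; the barrier is counted from the minimum at the reactant end of the path; up to 0.5 kcal/mol counts as about the same. The calculation finds a barrier of 25.5 kcal/mol in the gas phase. For acetonitrile, the conductor-like model lowers the barrier by 0.8 kcal/mol; SMD lowers it by 0.3 kcal/mol: the second counts as about the same as in the gas phase. For toluene, the conductor-like model lowers the barrier by 0.4 kcal/mol; SMD lowers it by 0.2 kcal/mol: both count as about the same as in the gas phase. In the conductor-like model the barrier comes out about the same in acetonitrile and in toluene: 0.4 kcal/mol apart. The charges are IAO charges. The labelled atoms are C1, C2, C3, C5, C9 and O7 of the drawn chain, where C2-C5 forms, O7-C3 breaks, C2-C1 and C9-C5 drop to single bonds, and C1-O7 and C3-C9 rise to double bonds. At the transition state the labelled atoms bear 0.17 e more charge, signs aside, than at the reactant end of the path. Take 100 steps computed alike whose labelled atoms bear over 0.10 e more charge, signs aside, at the transition state: acetonitrile in the conductor-like model lowers the barrier in 64 of them, leaves it about the same in 21 and raises it in 15; this step is among the 64 with the lower barrier; in SMD acetonitrile leaves this step's barrier about the same.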